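Let us start with what is drawn. The first molecule, `C/[N+:8]([CH2-:4])=[CH:7]/C#N`, has a methylene end C4 with a formal negative charge, bonded to N8, which is formally positive and carries a methyl group. On the other side of N8 stands C7, drawn with a double bond to the nitrogen and bearing a cyano group and one hydrogen. The second molecule, `CO/[CH:6]=[CH:9]/C`, is an alkene. C6 carries a methoxy group and C9 carries a methyl group.

Now we compare with the product, `CO[C@@H:6]1[C@H:7](C#N)[N:8](C)[CH2:4][C@H:9]1C`. C7-C6 forms and C4-C9 forms. C6-C9 drops to a single bond, and so does N8-C7. The cyano carbon is joined to the methoxy carbon, and the methylene end is joined to the methyl-bearing carbon, so a five-membered ring of four carbons and one nitrogen closes. In the calculation the saddle point has the endo shape. Endo and exo go by the alkene's methyl group here, and not by its ether group.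

What do we want to know? How high is the saddle point above the two molecules? And which number do we mean when we say that, given that one saddle point can be quoted in several kinds of energy?

We fix a convention before we write anything down: energies are given in electronic energy at ωB97M-V/def2-TZVP//B3LYP-D3(BJ)/def2-SVP in the gas phase, unless something else is named, and a barrier is counted from the separated molecules. In that convention the calculation finds a 6.3 kcal/mol barrier in electronic energy above the separated molecules at ωB97M-V/def2-TZVP//B3LYP-D3(BJ)/def2-SVP in the gas phase.

We now go along the ladder of energy kinds, one rung at a time. On the zero-point rung, going from electronic energy to electronic energy with zero-point energy at B3LYP-D3(BJ)/def2-SVP in the gas phase raises the barrier, counted from the separated molecules, by 1.3 kcal/mol. The next rung is the enthalpy. The enthalpy of activation is the heat content of the saddle point minus that of the starting molecules, with zero-point and thermal terms counted on both sides. For our cycloaddition, going from electronic energy to enthalpy at B3LYP-D3(BJ)/def2-SVP in the gas phase moves the barrier, counted from the separated molecules, by 0.7 kcal/mol, which counts as about the same.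

What happens on the free-energy rung? Here going from electronic energy to free energy (harmonic, 1 atm) at B3LYP-D3(BJ)/def2-SVP in the gas phase raises the barrier, counted from the separated molecules, by 14.6 kcal/mol. As a barrier we write a 20.9 kcal/mol barrier in free energy (harmonic, 1 atm) above the separated molecules at ωB97M-V/def2-TZVP//B3LYP-D3(BJ)/def2-SVP in the gas phase.

How are the low modes treated? With the other treatment we get a 21.1 kcal/mol barrier in free energy (low modes after Grimme, 1 atm) above the separated molecules at ωB97M-V/def2-TZVP//B3LYP-D3(BJ)/def2-SVP in the gas phase.

One rung is left, the standard state. Keeping the harmonic treatment, we have a 19.0 kcal/mol barrier in free energy (harmonic, 1 M) above the separated molecules at ωB97M-V/def2-TZVP//B3LYP-D3(BJ)/def2-SVP in the gas phase. With both changes made, the board shows a 19.2 kcal/mol barrier in free energy (low modes after Grimme, 1 M) above the separated molecules at ωB97M-V/def2-TZVP//B3LYP-D3(BJ)/def2-SVP in the gas phase.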